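`O=[N+]([O-])c1ccc([C:9]#[N+:5][O-:4])cc1.C[C:8](F)=[CH2:6]>>C[C@@:8]1(F)[C:9](c2ccc([N+](=O)[O-])cc2)=[N:5][O:4][CH2:6]1`

`Fc1ccc([C:9]#[N+:5][O-:4])cc1.C[C:8](F)=[CH2:6]>>C[C@:8]1(F)[C:9](c2ccc(F)cc2)=[N:5][O:4][CH2:6]1`

Taken from left to right as drawn, each of the two reactions is a 1,3-dipolar cycloaddition of a nitrile oxide to an alkene.

The single change from the 4-nitrophenyl member to the 4-fluorophenyl member is the group on C9: a 4-nitrophenyl ring in the one, a 4-fluorophenyl ring in the other. On the left-hand side of each reaction stand two molecules. One is the nitrile oxide, a chain of C9, N5 and O4 with a triple bond between C9 and N5, a formal positive charge on N5 and a formal negative charge on O4. The other is an alkene common to both reactions, in which C8 carries a methyl group and a fluorine atom and is double-bonded to the methylene carbon C6. On the right-hand side of each stands one molecule, with a five-membered ring of C9, N5, O4, C6 and C8. Two bonds form, C9-C8 and O4-C6, and these close the ring. C8-C6 drops to a single bond. C9-N5, triple on the left, is drawn double on the right, and the formal charges on N5 and O4 are gone. The changed group is bonded directly to C9 on both sides, an atom whose bonds change. Its distinguishing substituent, the nitro group or the fluorine atom, stands further off on both sides, on the ring carbon opposite the one attached to C9.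

The reaction energies compared are electronic ones, for the gas phase; lower means further towards the negative; at 1.0 kcal/mol or less apart, two reaction energies are too close to call; right-hand side less left-hand side, taken between the separate, relaxed molecules of the two sides: that is either member's reaction energy; structures are not part of the comparison: reactants and products are those optimised at B3LYP-D3(BJ)/def2-SVP for both levels.

The 4-nitrophenyl member has a reaction energy of -41.1 kcal/mol at B3LYP-D3(BJ)/def2-SVP, the 4-fluorophenyl member one of -40.3 kcal/mol; with a difference of 0.8 kcal/mol no lower member is named.

The 4-nitrophenyl member's reaction energy at ωB97M-V/def2-TZVP amounts to -47.5 kcal/mol, the 4-fluorophenyl member's to -46.3 kcal/mol; the difference comes to 1.2 kcal/mol, and the lower value belongs to the 4-nitrophenyl member.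

The difference, the 4-fluorophenyl member's reaction energy less the 4-nitrophenyl member's, is itself a reaction energy: that of a formal exchange, the 4-fluorophenyl member's reaction run forwards and the 4-nitrophenyl member's run backwards.

Between B3LYP-D3(BJ)/def2-SVP and ωB97M-V/def2-TZVP the shifts in reaction energy are -6.4 kcal/mol for the 4-nitrophenyl member, -6.0 kcal/mol for the 4-fluorophenyl member; the difference reads +0.8 kcal/mol at B3LYP-D3(BJ)/def2-SVP and +1.2 kcal/mol at ωB97M-V/def2-TZVP and so changes by 0.4 kcal/mol.

The count for this class covers 865 pairs built from 961 reactions: this change of level shifts a reaction energy by 7.1 kcal/mol and the difference within a pair by 0.5 kcal/mol, median sizes; in eight pairs out of ten the difference changes by at most 1.1 kcal/mol; for the 624 pairs that can be ranked at B3LYP-D3(BJ)/def2-SVP, the ranking at ωB97M-V/def2-TZVP is the same in 542, reversed in none and too close to call in 82; the pairs counted for the class include this pair.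

Given a further pair from this class, no correction is applied: the difference at B3LYP-D3(BJ)/def2-SVP is taken over at ωB97M-V/def2-TZVP, and eight times out of ten that misses by 1.1 kcal/mol or less; in 542 of the 624 ranked pairs the lower member stays the same; single reaction energies are shifted at least twice as much, 7.1 kcal/mol against 0.5 kcal/mol in the median; agreement between the two settings is counted; the accuracy of either level is a separate matter.

Held against that rule, this pair's difference changes by 0.4 kcal/mol, within the rule's 1.1 kcal/mol; at B3LYP-D3(BJ)/def2-SVP no lower member can be named, while at ωB97M-V/def2-TZVP the 4-nitrophenyl member lies lower.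

How often such an estimate holds was counted on some computed cases of the class; for further cases it may hold less often.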